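A: On seeing these structures the forecaster thought of the electrocyclic closure of a pentadienyl cation. The open chain is `[CH2:9]=[CH:1][CH+][C:7](=[CH2:6])C(C)(C)C`, with the tert-butyl group on C7, and the closed product is `CC(C)(C)C1=C[CH+]CC1`.

B: Which atoms have to meet?

A: C9 and C6, the two ends of the chain. C1 and C9 are joined by the double bond at one end, and C7 and C6 by the double bond at the other. The cationic carbon stands between C7 and C1. C9-C6 forms, while C9-C1 and C7-C6 each drop to a single bond and the bond from C7 to the formerly cationic carbon rises to a double bond. The product is drawn with a five-membered ring.

B: What did that suggest about the difficulty?

A: The forecaster reasoned that the closure should be easy at heart. It expected the charge to end up in a delocalized allyl unit. It also expected the long conjugated cation to be traded for a new sigma bond.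

B: Then what would cost anything?

A: The forecaster argued that two things would set the barrier. The chain would have to reach a U shape with C6 near C9, and the end carbons would have to rotate and pyramidalize.

B: And the tert-butyl group?

A: The forecaster judged that C7 would carry little charge, so the group should stabilize neither the open cation nor the closed one by much, but this is mistaken for the closed cation, where C7 is an end of the allyl unit and bears much of the charge.

B: So how high a climb?

A: The forecaster expected a climb somewhat above that of a bare cation, since reaching the U shape would cost energy.

B: What look of the saddle point went with that?

A: The forecaster expected the forming bond to be long, since two soft termini would approach with the charge still largely delocalized. The forecaster judged the transition state central, since a clearly exergonic closure would still leave the bond far from formed.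

B: Then to the calculation. Which conventions apply?

A: Energies are given in free energy (harmonic, 1 atm) at ωB97M-V/def2-TZVP//B3LYP-D3(BJ)/def2-SVP in the gas phase, unless something else is named, and a barrier is counted from the reactant at its lowest located minimum. By bond order is meant the Wiberg bond order in the IAO basis, by charge the IAO charge, at B3LYP-D3(BJ)/def2-SVP.

B: How many stages does the closure take?

A: The path has a single stage.

B: And the overall energy of the closure?

A: The closure comes with a -33.5 kcal/mol reaction energy in free energy (harmonic, 1 atm) between the separate, relaxed molecules of the two sides at ωB97M-V/def2-TZVP//B3LYP-D3(BJ)/def2-SVP in the gas phase.

B: Does a continuum medium shift the climb?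

A: Going from the gas phase to the SMD (solvation model based on density) continuum model of acetonitrile at B3LYP-D3(BJ)/def2-SVP, in electronic energy, moves the barrier, counted from the reactant at its lowest located minimum, by 0.8 kcal/mol, which counts as about the same. Going from the gas phase to the SMD (solvation model based on density) continuum model of toluene at B3LYP-D3(BJ)/def2-SVP, in electronic energy, moves the barrier, counted from the reactant at its lowest located minimum, by 0.7 kcal/mol, which counts as about the same.

B: And the barrier itself?

A: Keeping the structures of the saddle point and of the minima on both sides as B3LYP-D3(BJ)/def2-SVP gave them, the barrier in free energy (harmonic, 1 atm) above the reactant at its lowest located minimum in the gas phase is 6.5 kcal/mol at B3LYP-D3(BJ)/def2-SVP, 6.0 kcal/mol at B3LYP-D3(BJ)/6-31G(d), 5.8 kcal/mol at M06-2X/6-31G(d), 5.9 kcal/mol at ωB97X-D/def2-TZVP and 4.9 kcal/mol at ωB97M-V/def2-TZVP. The blind forecast of 16.0 kcal/mol for the barrier in free energy (harmonic, 1 atm) above the reactant at its lowest located minimum at ωB97M-V/def2-TZVP//B3LYP-D3(BJ)/def2-SVP in the gas phase came out 11.1 kcal/mol too high.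

B: Next the forming bond.

A: The closed ring has a C9-C6 distance of 1.53 Å at the product end of the path. The saddle point has a C9-C6 distance of 2.42 Å at the transition state. The forecast of 2.15 Å for C9-C6 came out 0.27 Å too short.

B: What about the two ends of the chain?

A: The path has C9 with a charge of -0.12 e at the reactant end of the path, then C9 with a charge of -0.14 e at the transition state. Beside it stand C6 with a charge of -0.14 e at the reactant end of the path, then C6 with a charge of -0.16 e at the transition state.

B: How far have the bonds come at the saddle point?

A: The saddle point carries a C9-C6 bond order of 0.30, a C9-C1 bond order of 1.50 and a C7-C6 bond order of 1.47. C9-C6 has covered 21% of the way to its product bond order. The blind forecast that the transition state would be central does not hold: the transition state is early.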